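The groups on and next to the reacting atoms can be read off the reaction as drawn, `[N-:4]=[N+:5]=[O:2].Fc1ccc(C[C:7]#[CH:1])cc1>>Fc1ccc(C[c:7]2[n:4][n:5][o:2][cH:1]2)cc1`. As drawn, from left to right, this step is a 1,3-dipolar cycloaddition of nitrous oxide to an alkyne. On the left stand two molecules. Nitrous oxide, `[N-:4]=[N+:5]=[O:2]`, is a chain of three atoms, N4, N5 and O2, that bears no substituent at all; as drawn, N4 carries a formal negative charge and the central N5 a formal positive one. The other molecule, `[CH:1]#[C:7]Cc1ccc(F)cc1`, is a terminal alkyne whose triple bond runs between C1 and C7. C1 is the terminal carbon and bears a hydrogen atom. C7 bears a methylene group, and that methylene group links the alkyne to a benzene ring with a fluorine atom in the opposite position. The two ends of the triple bond differ, as do the two ends of the chain, and that leaves two ways of pairing them. The drawing pairs O2 with C1 and N4 with C7. Two bonds form, O2-C1 and N4-C7. On the right stands one molecule, `Fc1ccc(C[c:7]2[cH:1][o:2][n:5][n:4]2)cc1`, whose five-membered ring consists of C1, C7, N4, N5 and O2 and carries no formal charge. C1-C7 is a triple bond on the left and a ring bond on the right, and O2-N5 and N5-N4 are double bonds on the left and ring bonds on the right. The class is one in which two molecules become one; a reaction energy here is the product side's energy less the reactant side's, taken between the separate, relaxed molecules of the two sides; everything here is at B3LYP-D3(BJ)/def2-SVP in the gas phase, the geometries and harmonic frequencies too; free energies are for ideal gases at 298.15 K, each species at 1 atm. The correction of this step is +14.9 kcal/mol: its reaction energy is -45.8 kcal/mol in electronic energy and -30.9 kcal/mol in free energy. Two molecules end as one, so free motion has turned into vibration: the entropy term alone comes to +12.5 kcal/mol; zero-point energy and thermal enthalpy make up the other +2.4 kcal/mol of the correction. Class aside, over 22,021 computed steps in which two molecules become one, none larger than 28 non-hydrogen atoms, the corrections have their median at +18.1 kcal/mol; +16.1 kcal/mol to +19.7 kcal/mol holds four in five; so a step of no known class is estimated by its electronic reaction energy plus 18.1 kcal/mol, with 2.0 kcal/mol as the margin. The margin is too narrow for some kinds of joining, though, whose correction is only about 15 kcal/mol. In this class by itself 56 steps are counted: a median correction of +15.6 kcal/mol, with four in five from +14.5 kcal/mol to +16.6 kcal/mol; this step lies inside that range. The finer rule puts the reaction energy in free energy of a further step of the class at its electronic reaction energy plus 15.6 kcal/mol, margin 1.1 kcal/mol, as far as that range reaches from the median; such a margin covers the correction alone and says nothing of how accurate either reaction energy is. Here the rule by the count of molecules yields -27.7 kcal/mol and the calculation -30.9 kcal/mol: a gap of 3.2 kcal/mol, outside that rule's margin of 2.0 kcal/mol. With the class's median instead, -45.8 kcal/mol plus 15.6 kcal/mol makes -30.2 kcal/mol, 0.7 kcal/mol away from the computed -30.9 kcal/mol, inside the class's margin of 1.1 kcal/mol; here the class's rule comes nearer.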